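In `C[C:6](N)=[O:8].C=[CH:9][CH:2](C)[NH2:1]>>[H]/[N:1]=[CH:2]/C.C=[CH:9][C:6](C)(N)[OH:8]` the bonds to be made are C9-C6 and H1-O8, and the bonds to be broken are C2-C9 and N1-H1. The class of this step gathers steps that start from two molecules, drawn from a public data set and recomputed alike, in each of which, as here, a carbon-carbon bond forms, a hydrogen-oxygen bond forms, a carbon-carbon bond breaks, a hydrogen-nitrogen bond breaks, a carbon-nitrogen single bond becomes a double bond and a carbon-oxygen double bond becomes a single bond. For the class it counts which bonds change and which of them share an atom, nothing else in the molecules; no member has more than 10 non-hydrogen atoms.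

The amide `C[C:6](N)=[O:8]` is acetamide: C6 is its carbonyl carbon and O8 its carbonyl oxygen, and C6 also carries a methyl group and an amino group. The amine `C=[CH:9][CH:2](C)[NH2:1]` has four different things on C2: a methyl group, a hydrogen, the amino nitrogen N1 and a vinyl group. That vinyl group is attached through its inner carbon C9, which bears one hydrogen, and its other end is a methylene. N1 bears two hydrogens, and H1 is one of them. At the saddle point the reacting atoms C2, C9, C6, O8, H1 and N1 form a ring of six atoms. C2-N1 rises to a double bond and C6-O8 drops to a single bond. Two molecules come out. The imine `[H]/[N:1]=[CH:2]/C` has a methyl group and a hydrogen on C2 and one hydrogen on N1. In `C=[CH:9][C:6](C)(N)[OH:8]`, C6 now bears the vinyl group and a hydroxyl group beside its methyl and amino groups.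

Counted from the separated molecules: electronic energies, gas phase, geometries from B3LYP-D3(BJ)/def2-SVP throughout. At M06-2X/def2-TZVP this step's barrier is 73.4 kcal/mol, at ωB97M-V/def2-TZVP 74.9 kcal/mol: a move by +1.5 kcal/mol. Eight of ten of the 98 steps of its class computed alike show a move between +0.6 kcal/mol and +2.7 kcal/mol, with a median of +1.6 kcal/mol: this step lies inside that span. Add the class's median to a barrier at M06-2X/def2-TZVP: in eight of ten or more of these steps the sum lay within 1.1 kcal/mol of the barrier at ωB97M-V/def2-TZVP; on a next step of the class allow for as much. This step's own two misses: 1.5 kcal/mol with nothing added, 0.1 kcal/mol with the median added (75.0 kcal/mol against 74.9 kcal/mol); the second is within the allowance. This step is one of the 98 steps counted.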